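`CCCC[CH:7](C(=O)Nc1ccc(Cl)cc1)[C:1](=[O:4])[NH:6][c:3]1ccc(Cl)c[cH:2]1`

Every atom keeps its bonded partners on both sides of this step: the butyl chain on C7, the second amide, and the chlorine-bearing rings all stay as drawn. You asked what it takes for this amide to turn over, and the answer starts with the molecule: `CCCC[CH:7](C(=O)Nc1ccc(Cl)cc1)[C:1](=[O:4])[NH:6][c:3]1ccc(Cl)c[cH:2]1`. The moving part is C1-N6, the bond between the carbonyl carbon and the nitrogen that carries H6 and the ring through C3. The step is a turn about the carbon-nitrogen bond in an N-aryl amide. The carbonyl group at C1 and the substituents on N6 are the parts to watch. Both geometries and energies were produced by a neural network potential, OrbMol v2.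

A forecaster went first, with the drawing, the kind of step and a note on the starting form, and no number. It reasoned that the start was the less favoured amide geometry, with H6 on the O4 side and the aryl ring pointing at the crowded branched carbon C7, which forced the ring out of the amide plane at some cost in conjugation with nitrogen. At the end it pictured the ring beside O4, lying nearly flat with the hydrogen on C2 touching O4 weakly, while H6 reached the neighbouring carbonyl oxygen in a hydrogen bond that closed a ring. Relief of strain and that contact both pointed to a clearly downhill step. For the barrier it reasoned that turning broke the overlap of the nitrogen lone pair with the carbonyl, that the chlorine-bearing aryl group already drew on that lone pair and left the amide bond weaker than in an alkyl amide, and that the gas phase removed the stabilisation of the polar planar form. Starting from the strained form then took a further part off the climb. At the saddle it saw C1-N6 losing partial double bond character and stretching, with nitrogen pyramidalised.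

Now the calculation, energies first. The scale is gas-phase electronic energy, from the first minimum, save where noted. The step costs a barrier of 16.1 kcal/mol in electronic energy. The path began from a single initial conformer. The guess for the barrier in electronic energy, 12.0 kcal/mol, proved 4.1 kcal/mol too low. Its thermal counterpart is a barrier of 15.3 kcal/mol in free energy (298 K, one atmosphere, Grimme's treatment of low modes). The finish faces a return barrier of 17.3 kcal/mol in electronic energy. The end lies 1.2 kcal/mol below the start in electronic energy. The guess for end minus start in electronic energy, -5.0 kcal/mol, lay 3.8 kcal/mol too low. The free energy of the step at 298 K comes to -1.4 kcal/mol.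

Next, walk through the geometry. At the outset H6 stands on the side of O4, and at the finish C3 does. The torsion O4-C1-N6-H6 is about 5° at the outset, 67° at the top and about 175° at the finish. At the top the torsion angle O4-C1-N6-C3 comes to -61°; it is about 180° at the outset and about 5° at the finish. At the top both groups on N6 lean toward O4, one on each face of the carbonyl plane.

Then read the axis itself. C1-N6 goes from 1.36 Å at the outset to 1.45 Å at the top and to 1.36 Å at the finish. On the axis at the transition state the forecaster gave 1.43 Å, which is 0.02 Å too short. The angle sum at N6 is 360° at the outset, about 340° at the top and 359° at the finish. The neighbouring bonds at C1 complete the picture. At the top C1-O4 reads 1.20 Å; it is 1.23 Å at the outset and 1.22 Å at the finish. C1-C7 comes to 1.51 Å at the top, against 1.52 Å at the outset and 1.52 Å at the finish.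

The ring on N6 joins in as well. A turn about N6-C3 comes with the motion. The tilt about N6-C3, counted from flat, moves from about 70° through about 35° at the top to about 20°. Two limits on this path remain to keep in mind. Just one of the two paths over the top was calculated. The energies themselves carry a pedigree worth remembering. OrbMol v2 was built to copy ωB97M-V/def2-TZVPD.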